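`O=[C:8]([CH:1]=[N+:5]=[N-:2])[CH2:3]c1cccnc1`

The carbonyl carbon C8 of `[N-:2]=[N+:5]=[CH:1][C:8](=O)[CH2:3]c1cccnc1` carries two neighbours: the diazo carbon C1, which is joined to N5 and through it to the terminal N2, and the methylene carbon C3, which bears a six-membered pyridine ring. In the same step to `[N:2]#[N:5]` and `O=[C:8]=[CH:1][CH2:3]c1cccnc1`, C3-C1 forms, C3-C8 breaks, C1-N5 breaks and C8-C1 rises to a double bond.

From these structures the forecaster reasoned that this would be a Wolff rearrangement, with C3 migrating from C8 to C1 as dinitrogen departed in one concerted motion. The forecaster argued that dinitrogen would be an excellent leaving group, since its triple bond should repay part of the cost of breaking C1-N5 in the transition state. The carbonyl oxygen was mistakenly thought to accept electron density as C3 departed from C8; in a Wolff rearrangement the migrating carbon takes its bonding pair with it, and the oxygen donates density instead. The pyridine ring should neither strongly help nor strongly hinder the migrating carbon, and the forecaster pictured an ordinary alkyl-type migration. Reaching the conformation needed for migration should add to the barrier. The forecaster concluded that the barrier would be that of an ordinary thermal concerted rearrangement. The forecaster expected a negative reaction energy, since the high-energy diazo linkage would give way to the extremely strong triple bond of dinitrogen and a reasonably stable ketene.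

The question now is how high the saddle point stands. What follows is electronic energy at ωB97M-V/def2-TZVP on geometries from B3LYP-D3(BJ)/def2-SVP in the gas phase wherever nothing else is named, with each barrier counted from the reactant at its lowest located minimum. The calculation gives a barrier in electronic energy above the reactant at its lowest located minimum at ωB97M-V/def2-TZVP//B3LYP-D3(BJ)/def2-SVP in the gas phase that comes to 33.8 kcal/mol. The blind forecast of 27.0 kcal/mol for the barrier in electronic energy above the reactant at its lowest located minimum at ωB97M-V/def2-TZVP//B3LYP-D3(BJ)/def2-SVP in the gas phase lies 6.8 kcal/mol under the calculated value. Between the two ends of the step, the energy change is a reaction energy in electronic energy between the separate, relaxed molecules of the two sides at ωB97M-V/def2-TZVP//B3LYP-D3(BJ)/def2-SVP in the gas phase that comes to -32.3 kcal/mol. The blind forecast of -32.0 kcal/mol for the reaction energy in electronic energy between the separate, relaxed molecules of the two sides at ωB97M-V/def2-TZVP//B3LYP-D3(BJ)/def2-SVP in the gas phase lies 0.3 kcal/mol over the calculated value and counts as a hit.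

Returning to the climb, the path's own end offers a second starting point, and from there the count yields a barrier in electronic energy above the minimum at the reactant end of the path at ωB97M-V/def2-TZVP//B3LYP-D3(BJ)/def2-SVP in the gas phase that comes to 33.8 kcal/mol. The level of theory is a further choice: on the geometries optimised at B3LYP-D3(BJ)/def2-SVP, the saddle point's and those of the minima on both sides, the barrier in electronic energy above the reactant at its lowest located minimum in the gas phase comes to 43.4 kcal/mol at B3LYP-D3(BJ)/def2-SVP, 40.4 kcal/mol at B3LYP-D3(BJ)/6-31G(d), 40.3 kcal/mol at M06-2X/6-31G(d), 42.6 kcal/mol at PBE0-D3(BJ)/def2-TZVP and 33.8 kcal/mol at ωB97M-V/def2-TZVP. Set against the geometry's own level, in electronic energy in the gas phase, the change from B3LYP-D3(BJ)/def2-SVP to B3LYP-D3(BJ)/6-31G(d)//B3LYP-D3(BJ)/def2-SVP lowers the barrier, counted from the reactant at its lowest located minimum, by 3.0 kcal/mol. Likewise, in electronic energy in the gas phase, the change from B3LYP-D3(BJ)/def2-SVP to M06-2X/6-31G(d)//B3LYP-D3(BJ)/def2-SVP lowers the barrier, counted from the reactant at its lowest located minimum, by 3.1 kcal/mol. For the remaining hybrid functional, in electronic energy in the gas phase, the change from B3LYP-D3(BJ)/def2-SVP to PBE0-D3(BJ)/def2-TZVP//B3LYP-D3(BJ)/def2-SVP moves the barrier, counted from the reactant at its lowest located minimum, by 0.8 kcal/mol, which counts as about the same. Solvent models enter last: going from the gas phase to a conductor-like polarizable continuum model of acetonitrile at B3LYP-D3(BJ)/def2-SVP, in electronic energy, moves the barrier, counted from the reactant at its lowest located minimum, by 0.3 kcal/mol, which counts as about the same, and going from the gas phase to the SMD (solvation model based on density) continuum model of acetonitrile at B3LYP-D3(BJ)/def2-SVP, in electronic energy, moves the barrier, counted from the reactant at its lowest located minimum, by 0.3 kcal/mol, which counts as about the same. In the other medium, going from the gas phase to a conductor-like polarizable continuum model of toluene at B3LYP-D3(BJ)/def2-SVP, in electronic energy, moves the barrier, counted from the reactant at its lowest located minimum, by 0.2 kcal/mol, which counts as about the same, and going from the gas phase to the SMD (solvation model based on density) continuum model of toluene at B3LYP-D3(BJ)/def2-SVP, in electronic energy, moves the barrier, counted from the reactant at its lowest located minimum, by 0.9 kcal/mol, which counts as about the same.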